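`C1CC1/[C:8](=[CH:2]/[CH:1]=[CH2:5])[CH:4]=[CH2:7]>>C1CC1[C:8]1=[CH:4][CH2:7][CH2:5][CH:1]=[CH:2]1`

`N#Cc1cccc(/[C:8](=[CH:2]/[CH:1]=[CH2:5])[CH:4]=[CH2:7])c1>>N#Cc1cccc([C:8]2=[CH:4][CH2:7][CH2:5][CH:1]=[CH:2]2)c1`

Taken from left to right as drawn, the one reaction is a 6 pi electrocyclic ring closure and so is the other.

One group differs between the two structures: the substituent on C8 is a cyclopropyl ring in the cyclopropyl member and a 3-cyanophenyl ring in the 3-cyanophenyl member. On the left-hand side, each member is an open chain of six carbons with three double bonds. The chain runs C5, C1, C2, C8, C4, C7, and the double bonds are C5-C1, C2-C8 and C4-C7. On the right-hand side, each member is a six-membered ring with two double bonds. The changes are the same for both members. C5-C7 forms and joins the two ends of the chain. C1-C2 rises to a double bond, and so does C8-C4. C5-C1, C2-C8 and C4-C7 each drop to a single bond. The group stands on C8 on both sides, and C8 is an atom whose bonds change, with C2-C8 and C8-C4 meeting there. From C8, C7 lies two bonds away through C4, and C5 lies three bonds away through C2 and C1. Each group is bonded to C8 through one of its ring carbons. In the 3-cyanophenyl member, the cyano group sits further off, meta to that ring carbon.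

Both reaction energies are defined alike: the difference between the reactant and the product, each at its lowest located minimum, with the left-hand side subtracted; lower means further towards the negative; at 1.0 kcal/mol or less apart, two reaction energies are too close to call; at neither level is a structure relaxed again: reactants and products stand as optimised at B3LYP-D3(BJ)/def2-SVP; gas phase and electronic energy are common to the four reaction energies.

The cyclopropyl member's reaction energy at B3LYP/def2-SVP amounts to -16.4 kcal/mol, the 3-cyanophenyl member's to -18.1 kcal/mol; the difference comes to 1.7 kcal/mol, and the lower value belongs to the 3-cyanophenyl member.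

The cyclopropyl member has a reaction energy of -17.2 kcal/mol at B3LYP-D3(BJ)/def2-SVP, the 3-cyanophenyl member one of -18.8 kcal/mol: the 3-cyanophenyl member is lower in reaction energy by 1.6 kcal/mol.

Run the 3-cyanophenyl member's reaction forwards and the cyclopropyl member's backwards, on paper: the energy of that exchange is the 3-cyanophenyl member's reaction energy less the cyclopropyl member's.

The cyclopropyl member's reaction energy shifts by -0.8 kcal/mol between B3LYP/def2-SVP and B3LYP-D3(BJ)/def2-SVP; the 3-cyanophenyl member's shifts by -0.7 kcal/mol; the difference was -1.7 kcal/mol and becomes -1.6 kcal/mol: a change of 0.1 kcal/mol.

For 108 pairs from 88 reactions of the class, this change of level shifts a reaction energy by 1.0 kcal/mol and the difference within a pair by 0.4 kcal/mol, median sizes; in eight pairs out of ten the difference changes by at most 1.0 kcal/mol; of 78 pairs with a lower member at B3LYP/def2-SVP, that member is still the lower at B3LYP-D3(BJ)/def2-SVP in 75, the other one in none, and the call is too close in 3; this pair was itself counted.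

If a further pair from the class is to be judged, carry the difference at B3LYP/def2-SVP over unchanged; eight times out of ten the difference at B3LYP-D3(BJ)/def2-SVP lies within 1.0 kcal/mol of that; in 75 of the 78 ranked pairs the lower member stays the same; single reaction energies are shifted at least twice as much, 1.0 kcal/mol against 0.4 kcal/mol in the median; agreement between the two settings is counted; the accuracy of either level is a separate matter.

For this pair the rule is off by 0.1 kcal/mol, a miss within the 1.0 kcal/mol that covers eight pairs in ten; at B3LYP/def2-SVP as at B3LYP-D3(BJ)/def2-SVP, the lower reaction energy belongs to the 3-cyanophenyl member.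

How often such an estimate holds was counted on some computed cases of the class; for further cases it may hold less often.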